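`O=[S@:8]1[CH2:5][CH:2]=[CH:3][C@H:6](c2cccc(F)c2)[O:4]1`

C5-S8 and C6-O4 are the two bonds that have to break, and no new pair of atoms becomes bonded, in `O=[S@:8]1[CH2:5][CH:2]=[CH:3][C@H:6](c2cccc(F)c2)[O:4]1>>O=[S:8]=[O:4].Fc1cccc(/[CH:6]=[CH:3]/[CH:2]=[CH2:5])c1`.

The step drawn here, read from left to right, is a retro-hetero-Diels-Alder loss of sulfur dioxide from a sultine to a diene.

What does the starting molecule hold at its reacting atoms? The sultine is a six-membered ring of S8, C5, C2, C3, C6 and O4, with a double bond between C2 and C3. S8 is a stereocentre: it bears O4, C5 and an exocyclic oxygen joined by a double bond. C5 is a methylene group. C6 is a stereocentre too, bearing one hydrogen and a phenyl ring with fluorine meta to C6.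

What becomes of the sulfur? S8 ends bonded to its two oxygens alone, and O4-S8 rises to a double bond: this product is sulfur dioxide.

What becomes of the four carbons? C5-C2 rises to a double bond, C2-C3 drops to a single bond, and C3-C6 rises to a double bond. The open diene has a terminal methylene at C5, and its new C3-C6 double bond is trans, with the fluorophenyl ring on C6.

The two barriers are taken from the reactant at its lowest located minimum; one level serves throughout, B3LYP-D3(BJ)/def2-SVP in the gas phase, for geometries and harmonic frequencies too; in this class one molecule passes through the saddle point.

At absolute zero the vibrations still hold energy, the zero-point energy; its change up to the saddle point corrects the electronic barrier.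

This step has an electronic barrier of 15.7 kcal/mol; with zero-point energy it stands at 14.4 kcal/mol: a correction of -1.3 kcal/mol.

Counted over 324 of the class's steps, the correction has a median of -1.7 kcal/mol; the middle four fifths reach from -1.9 kcal/mol to -1.5 kcal/mol; the step told here lies over that range.

Taking 1.7 kcal/mol off the electronic barrier of each of these steps gave the one with zero-point energy to within 0.2 kcal/mol in at least four cases in five: the margin to keep.

For this step the median correction gives 14.0 kcal/mol, the computed barrier 14.4 kcal/mol: a gap of 0.4 kcal/mol, outside the margin.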